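In `[CH:2]#[N+:6][CH2-:4].c1ccc(C[CH:8]=[CH2:1])cc1>>c1ccc(C[C@@H:8]2[CH2:4][N:6]=[CH:2][CH2:1]2)cc1`, C2 carries one hydrogen and is triply bonded to N6, which bears the positive formal charge, while C4 is a methylene end on N6 with the negative formal charge. On the alkene, C1 is the terminal methylene end and C8 carries the benzyl group. C2-C1 and C4-C8 form, and C1-C8 drops to a single bond. The product carries a five-membered ring with a carbon-nitrogen double bond. As drawn, from left to right, this step is a 1,3-dipolar cycloaddition of a nitrile ylide to an alkene.

The forecaster reasoned that a nitrile ylide was among the most reactive dipoles. It thought that a high-lying filled orbital on C4 would meet an accessible empty orbital of the alkene. It expected the drawn pairing of C4 with the substituted C8 to add a small cost at the transition state. The barrier was expected to balance these two effects. The reaction energy should come from trading a carbon-carbon pi bond and the weak, charge-separated dipole for two sigma bonds and a carbon-nitrogen double bond. The forecaster assumed that the benzyl group would barely touch either side.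

For the numbers, what follows is electronic energy at ωB97M-V/def2-TZVP on geometries from B3LYP-D3(BJ)/def2-SVP in the gas phase, with each barrier counted from the separated molecules, wherever nothing else is named. The calculation places the saddle point at a barrier of 8.7 kcal/mol at ωB97M-V/def2-TZVP//B3LYP-D3(BJ)/def2-SVP in the gas phase, in electronic energy, above the separated molecules. The blind forecast of 9.0 kcal/mol for the barrier in electronic energy above the separated molecules at ωB97M-V/def2-TZVP//B3LYP-D3(BJ)/def2-SVP in the gas phase proved 0.3 kcal/mol too high, which counts as a hit.

The first vibrational term gives a barrier of 10.2 kcal/mol at ωB97M-V/def2-TZVP//B3LYP-D3(BJ)/def2-SVP in the gas phase, in electronic energy with zero-point energy, above the separated molecules. Then comes a barrier of 9.5 kcal/mol at ωB97M-V/def2-TZVP//B3LYP-D3(BJ)/def2-SVP in the gas phase, in enthalpy, above the separated molecules. The free-energy scale opens with a barrier of 21.5 kcal/mol at ωB97M-V/def2-TZVP//B3LYP-D3(BJ)/def2-SVP in the gas phase, in free energy (harmonic, 1 atm), above the separated molecules. The treatment of low modes after Grimme gives each vibration an entropy between that of a harmonic oscillator and that of a free rotor, closer to the rotor the softer the vibration, while zero-point energy and enthalpy stay harmonic. That treatment gives a barrier of 22.3 kcal/mol at ωB97M-V/def2-TZVP//B3LYP-D3(BJ)/def2-SVP in the gas phase, in free energy (low modes after Grimme, 1 atm), above the separated molecules. The standard state comes next, with a barrier of 19.6 kcal/mol at ωB97M-V/def2-TZVP//B3LYP-D3(BJ)/def2-SVP in the gas phase, in free energy (harmonic, 1 M), above the separated molecules. Its low-mode counterpart is a barrier of 20.4 kcal/mol at ωB97M-V/def2-TZVP//B3LYP-D3(BJ)/def2-SVP in the gas phase, in free energy (low modes after Grimme, 1 M), above the separated molecules.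

The level of theory is the next variable. Keeping the structures of the saddle point and of the minima on both sides as B3LYP-D3(BJ)/def2-SVP gave them, the barrier in electronic energy above the separated molecules in the gas phase is 5.8 kcal/mol at B3LYP-D3(BJ)/def2-SVP, 8.6 kcal/mol at ωB97X-D/6-311+G(d,p), 8.2 kcal/mol at ωB97X-D/def2-SVP and 8.7 kcal/mol at ωB97M-V/def2-TZVP. Each of the other functionals can be set against the level of the geometries. For the first pair, with B3LYP-D3(BJ)/def2-SVP as the reference, ωB97X-D/def2-SVP//B3LYP-D3(BJ)/def2-SVP gives a barrier, counted from the separated molecules, that is 2.4 kcal/mol higher, in electronic energy in the gas phase. For the second, with B3LYP-D3(BJ)/def2-SVP as the reference, ωB97X-D/6-311+G(d,p)//B3LYP-D3(BJ)/def2-SVP gives a barrier, counted from the separated molecules, that is 2.8 kcal/mol higher, in electronic energy in the gas phase.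

Continuum solvent enters last. With the first solvent, going from the gas phase to a conductor-like polarizable continuum model of toluene at B3LYP-D3(BJ)/def2-SVP, in electronic energy, raises the barrier, counted from the separated molecules, by 1.1 kcal/mol, and going from the gas phase to the SMD (solvation model based on density) continuum model of toluene at B3LYP-D3(BJ)/def2-SVP, in electronic energy, moves the barrier, counted from the separated molecules, by 0.6 kcal/mol: the two values count as about the same. With the second, going from the gas phase to a conductor-like polarizable continuum model of acetonitrile at B3LYP-D3(BJ)/def2-SVP, in electronic energy, raises the barrier, counted from the separated molecules, by 2.1 kcal/mol, and going from the gas phase to the SMD (solvation model based on density) continuum model of acetonitrile at B3LYP-D3(BJ)/def2-SVP, in electronic energy, raises the barrier, counted from the separated molecules, by 1.5 kcal/mol.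

The step leads to the ring of `C1=NC[C@@H](Cc2ccccc2)C1`. The path has a reaction energy of -73.6 kcal/mol at ωB97M-V/def2-TZVP//B3LYP-D3(BJ)/def2-SVP in the gas phase, in electronic energy, between the minima at the two ends of the path. The same path shows a reaction energy of -66.9 kcal/mol at B3LYP-D3(BJ)/def2-SVP in the gas phase, in electronic energy, between the minima at the two ends of the path. The step comes with a reaction energy of -77.0 kcal/mol at ωB97M-V/def2-TZVP//B3LYP-D3(BJ)/def2-SVP in the gas phase, in electronic energy, between the separate, relaxed molecules of the two sides. The blind forecast of -62.0 kcal/mol for the reaction energy in electronic energy between the separate, relaxed molecules of the two sides at ωB97M-V/def2-TZVP//B3LYP-D3(BJ)/def2-SVP in the gas phase proved 15.0 kcal/mol too high.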